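Two bonds have to change outright in this case, one to be made and one to be broken, and both can be read from the reaction as drawn, `Fc1cccc([C:1]([CH2:5][CH2:4][CH:3]=[CH2:9])=[CH2:7])c1>>Fc1cccc([C:1](=[CH2:5])[CH2:7][CH2:9][CH:3]=[CH2:4])c1`: C9-C7 forms and C4-C5 breaks. The reactant is a diene. Its double bonds are C1-C7 and C9-C3, which places the methylene carbons C7 and C9 at the two ends of the chain. Between the double bonds stand two further methylene carbons, C5 and C4, joined by a single bond. C1 also carries the meta-fluorophenyl group, and none of that ring's bonds appears among those that change.

Walking along the chain gives C7, C1, C5, C4, C3, C9: six carbons in a row. The atoms that have to bond are the two ends of this row, and the bond that has to break is the middle one. The remaining bonds of the row then have to adjust, since each carbon keeps four bonds. C4 gives up its partner C5 and C3 stands next to it, so C3-C4 rises to a double bond. C5 is in the same position beside C1, so C5-C1 rises to a double bond. C9 and C7 each take on a new partner, so C9-C3 drops to a single bond and C1-C7 drops to a single bond.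

The row in the product reads C5, C1, C7, C9, C3, C4. Now C5 and C4 are the methylene ends, and C7 and C9 are the two methylene carbons between the double bonds. Strip the labels and both sides are the same molecule, `C=CCCC(=C)c1cccc(F)c1`, with the aryl group still on C1. This is a Cope rearrangement in which the molecule turns into itself, and only the labels tell the two sides of the arrow apart. At the saddle point the calculation has the reacting atoms in a ring of six atoms, a boat.

Energies are electronic, at B3LYP-D3(BJ)/def2-SVP; the barrier is counted from the minimum at the reactant end of the path; each number in a solvent rests on single points at the gas-phase geometries and is set against the gas phase; 0.5 kcal/mol or less counts as about the same. For this step the calculation finds a barrier of 37.2 kcal/mol in the gas phase. Acetonitrile lowers the barrier by 0.1 kcal/mol in the conductor-like model and lowers it by 0.1 kcal/mol in SMD: both count as about the same as in the gas phase. Toluene lowers the barrier by 0.1 kcal/mol in the conductor-like model and lowers it by 0.1 kcal/mol in SMD: both count as about the same as in the gas phase. Acetonitrile and toluene leave the barrier about where the other does, 0.0 kcal/mol apart, both in the conductor-like model. By charge is meant the IAO charge. The labelled atoms are C1, C3, C4, C5, C7 and C9, the six carbons of the diene chain as drawn, and at them C9-C7 forms, C4-C5 breaks, C3-C4 rises to a double bond, C5-C1 rises to a double bond, C9-C3 drops to a single bond and C1-C7 drops to a single bond. Signs aside, the labelled atoms bear about as much charge at the transition state as at the reactant end of the path. Take 100 steps computed alike whose labelled atoms bear about as much charge, signs aside, at the transition state: acetonitrile in the conductor-like model lowers the barrier in 51 of them, leaves it about the same in 33 and raises it in 16; this step is among the 33 with about the same barrier; in SMD acetonitrile leaves this step's barrier about the same.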